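The forecaster thought at once of the four substituents on the double bond in this step: `Clc1ccc([N:5]=[N+:2]=[N-:1])cc1.C[C:9]1=[C:6](C)C(=O)OC1=O>>C[C@@:9]12C(=O)OC(=O)[C@:6]1(C)[N:1]=[N:2][N:5]2c1ccc(Cl)cc1`.

The step drawn here, read from left to right, is a 1,3-dipolar cycloaddition of an azide to an alkene.

Partner A is `[N-:1]=[N+:2]=[N:5]c1ccc(Cl)cc1`, which bears N1, N2 and N5, and partner B is `C[C:9]1=[C:6](C)C(=O)OC1=O`, which bears C6 and C9. The three nitrogens of partner A form a chain with N2 in the middle, and N5 bears a phenyl ring with a chlorine opposite the point of attachment. Partner B is a five-membered ring of four carbons and one oxygen, and two carbonyl groups flank that oxygen. C6 and C9 are joined by the double bond, and each carries a methyl group and one carbonyl carbon. Two bonds form, N5-C9 and N1-C6, and the atoms N1, N2, N5, C9 and C6 end up in one new ring. C9-C6 drops to a single bond, and so does N5-N2. In the product the old ring and the new one share C9-C6, and N5 keeps its aryl group.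

What should such a step look like at its saddle point? The forecaster reasoned that both carbonyl groups would make the double bond electron-poor. It expected the methyl groups to raise the barrier above that of a simple monosubstituted alkene. It reasoned that the filled orbital of the azide would feed the empty orbital of the alkene, and, mistakenly, that N1 would bear the largest coefficient in that filled orbital, which in an azide is larger on the substituted nitrogen, here N5. The forecaster concluded that N1-C6 should be the shorter forming bond at the transition state. It thought that the aryl group should hold back the N5 end, and that N5-C9 should stay the longer of the two. The forecaster argued that any difference between the two would come from the azide alone. It expected partial bonding at both ends, and it judged the transition state central.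

Which lengths does the saddle point take? The optimised structure has an N5-C9 distance of 2.09 Å at the transition state. The forecast of 2.32 Å for N5-C9 was 0.23 Å too long. At the other end of the azide the structure has an N1-C6 distance of 2.04 Å. The forecast of 2.12 Å for N1-C6 was 0.08 Å too long, which counts as a hit. The finished ring has an N5-C9 distance of 1.48 Å at the product end of the path and an N1-C6 distance of 1.50 Å.

How far have the bonds come by then? Bond orders are Wiberg bond orders in the IAO basis and charges are IAO charges, at B3LYP-D3(BJ)/def2-SVP. The two new contacts carry a bond order of 0.36 for N5-C9 at the transition state and a bond order of 0.42 for N1-C6. The bonds of the partners stand at a bond order of 1.37 for N5-N2, a bond order of 1.33 for C9-C6 and a bond order of 2.06 for N1-N2. N5-C9 has made 38% of its change in bond order, and N1-C6 has made 44% of its change in bond order. On average the two forming bonds stand at 41% of their change in bond order. The blind forecast that the transition state would be central holds: the transition state is central.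

Does anything lie between the two ends? The path runs in one stage.

What happens to the charges on the reacting atoms? The aryl-bearing nitrogen shows a charge of -0.26 e on N5 at the reactant end of the path, then a charge of -0.16 e on N5 at the transition state. The terminal nitrogen shows a charge of -0.17 e on N1 at the reactant end of the path, then a charge of -0.14 e on N1 at the transition state. On the alkene side there is a charge of -0.02 e on C9 at the reactant end of the path, then a charge of 0.00 e on C9 at the transition state. Its neighbour has a charge of -0.03 e on C6 at the reactant end of the path, then a charge of -0.04 e on C6 at the transition state.

Where do the frontier orbitals of the separated molecules lie? Partner A has the HOMO of partner A at -6.4 eV at B3LYP-D3(BJ)/def2-SVP and the LUMO of partner A at -1.3 eV at B3LYP-D3(BJ)/def2-SVP. Partner B has the HOMO of partner B at -8.0 eV at B3LYP-D3(BJ)/def2-SVP and the LUMO of partner B at -2.8 eV at B3LYP-D3(BJ)/def2-SVP. The gap from the HOMO of partner A to the LUMO of partner B at B3LYP-D3(BJ)/def2-SVP, 3.6 eV, is smaller than the gap from the HOMO of partner B to the LUMO of partner A at B3LYP-D3(BJ)/def2-SVP, 6.7 eV.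

Now the energies. The level is ωB97M-V/def2-TZVP//B3LYP-D3(BJ)/def2-SVP in the gas phase, the energies are given in electronic energy and a barrier is counted from the separated molecules, unless something else is named. The step as a whole carries a reaction energy that comes to -20.4 kcal/mol between the separate, relaxed molecules of the two sides, in electronic energy at ωB97M-V/def2-TZVP//B3LYP-D3(BJ)/def2-SVP in the gas phase.

What does it cost to bend the two molecules into their saddle-point shapes? The electronic distortion energy of partner B at B3LYP-D3(BJ)/def2-SVP in the gas phase, 12.3 kcal/mol, is smaller than that of partner A, 25.9 kcal/mol. Against that bill stands an electronic interaction energy of -24.4 kcal/mol between the two distorted partners at the transition state at B3LYP-D3(BJ)/def2-SVP in the gas phase. The 25.9 kcal/mol of electronic energy to distort partner A, the 12.3 kcal/mol of electronic energy to distort partner B and the electronic interaction energy of -24.4 kcal/mol between them add up to the barrier of 13.8 kcal/mol in electronic energy above the separated molecules at B3LYP-D3(BJ)/def2-SVP in the gas phase.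

Does a continuum medium move the climb? The barrier, counted from the separated molecules, moves by 0.1 kcal/mol on the way from the gas phase into the SMD (solvation model based on density) continuum model of acetonitrile, at B3LYP-D3(BJ)/def2-SVP, in electronic energy: the two values count as about the same. For the other solvent, the barrier, counted from the separated molecules, moves by 0.2 kcal/mol on the way from the gas phase into the SMD (solvation model based on density) continuum model of toluene, at B3LYP-D3(BJ)/def2-SVP, in electronic energy: the two values count as about the same.

The last question is the height of the barrier in the gas phase. One set of structures, the saddle point and the minima on both sides as optimised at B3LYP-D3(BJ)/def2-SVP, gives a barrier in electronic energy above the separated molecules in the gas phase of 13.8 kcal/mol at B3LYP-D3(BJ)/def2-SVP, 18.8 kcal/mol at B3LYP-D3(BJ)/def2-TZVP, 18.4 kcal/mol at M06-2X/6-311+G(d,p), 18.2 kcal/mol at PBE0-D3(BJ)/def2-TZVP and 19.7 kcal/mol at ωB97M-V/def2-TZVP. The blind forecast of 22.0 kcal/mol for the barrier in electronic energy above the separated molecules at ωB97M-V/def2-TZVP//B3LYP-D3(BJ)/def2-SVP in the gas phase was 2.3 kcal/mol too high.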